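`C[C:3](C)=[CH:7][C:1](N)=[C:4](N)N`

What can be trusted before any calculation? Only the drawing. C3 carries two methyl groups and no hydrogen. Its neighbour C7 carries a single hydrogen. C1 carries one amino group, and C4 carries two amino groups and no hydrogen. The reaction as drawn is `C[C:3](C)=[CH:7][C:1](N)=[C:4](N)N>>C[C:3]1(C)[CH:7]=[C:1](N)[C:4]1(N)N`.

Which bonds must change? The chain runs C3, C7, C1, C4, and the reactant has two double bonds, C3-C7 and C4-C1, joined through the single bond C1-C7. In the product C4-C3 is a new bond, so a ring of four carbons closes. C4-C1 drops to a single bond, C3-C7 drops to a single bond, and C1-C7 rises to a double bond. No bond breaks. The two methyl groups stay on C3, now a ring carbon, and the two amino groups stay on C4. The amino group on C1 now sits on the ring double bond.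

The drawing gives no energy, so anything further is expectation. The forecaster reasoned that the amino groups on C4 and C1 would lose much of their conjugation with the double bonds, but was mistaken about the group on C1, which stays conjugated, now with the ring double bond. It reasoned that a four-membered ring should cost energy as well, so the product should lie above the reactant. The forecaster concluded that the transition state should resemble the product and should therefore be late. The forecaster judged that the lost conjugation would push the barrier above that of a plain closure of this kind. The forecaster pictured a single twist-and-close motion with no intermediate, which would mean one stage.

Three things now have to be known: how high the top of the path stands, where along the path it lies, and how many stages the path has. An energy needs its terms fixed: energies are given in electronic energy at B3LYP-D3(BJ)/def2-SVP in the gas phase, unless something else is named, and a barrier is counted from the minimum at the reactant end of the path. A bond order needs the same care: by bond order is meant the Wiberg bond order in the IAO basis, by charge the IAO charge.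

Look at C3 and C4, the two atoms that must meet. 1% into the stretch of the path in which the bonds change, the electronic energy at B3LYP-D3(BJ)/def2-SVP in the gas phase stands at 28.0 kcal/mol above the minimum at the reactant end of the path; C4-C3 is 2.67 Å long (bond order 0.09).

Where does the top of the path lie? The transition state lies at 50% of the stretch of the path in which the bonds change. And how high does it stand? The calculation gives a barrier of 42.7 kcal/mol in electronic energy above the minimum at the reactant end of the path at B3LYP-D3(BJ)/def2-SVP in the gas phase. Beside it stands a barrier of 44.6 kcal/mol in electronic energy above the minimum at the reactant end of the path at ωB97M-V/def2-TZVP//B3LYP-D3(BJ)/def2-SVP in the gas phase. As for the height, the blind forecast of 45.0 kcal/mol for the barrier in electronic energy above the minimum at the reactant end of the path at B3LYP-D3(BJ)/def2-SVP in the gas phase lies 2.3 kcal/mol over the calculated value.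

A position on the path is one thing, and the state of the new bond is another, so the bond needs its own check. What is its midpoint? C4-C3 reaches half of its change at 54% of the stretch of the path in which the bonds change. Regarding the place of the saddle point, the blind forecast that the transition state would be late does not hold: judged by how far the bond changes have come, the transition state is central.

Does anything divide the path into parts? The forecast that the path would run in one stage holds: the path runs in one stage.

Past the saddle point, the same two atoms are the ones to check. 99% into the stretch of the path in which the bonds change, the electronic energy at B3LYP-D3(BJ)/def2-SVP in the gas phase stands at 24.0 kcal/mol above the minimum at the reactant end of the path; C4-C3 is 1.70 Å long (bond order 0.84).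

The point at 99% of that stretch is not the path's end: its energy stands 9.6 kcal/mol above the minimum at the product end of the path. The calculation gives a reaction energy of 14.4 kcal/mol in electronic energy between the minima at the two ends of the path at B3LYP-D3(BJ)/def2-SVP in the gas phase.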